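`Br[c:6]1[cH:1][cH:9]o[cH:2]1.C[C:7]([N+](=O)[O-])=[CH2:5]`

Every partner here is an alkene whose inner carbon, C7, bears a methyl group and one further group, and whose outer carbon, C5, is a methylene end. The other reactant is the same throughout: `Br[c:6]1[cH:1][cH:9]o[cH:2]1`, a five-membered ring with oxygen between C2 and C9 and a bromine on C6, the ring atom bonded to C2. So the bromine stands next to one reacting carbon, C2, and the oxygen is bonded to both reacting carbons of that ring. The group that varies sits directly on a reacting atom, C7.

Which bonds change? In each member C9-C5 forms and C2-C7 forms, and the reacting atoms make a ring of six atoms. C5-C7, C1-C9 and C2-C6 drop to single bonds and C1-C6 rises to a double bond. The oxygen ends up as a bridge between C2 and C9, and the bromine stays on C6. For the nitro member the whole change reads `Br[c:6]1[cH:1][cH:9]o[cH:2]1.C[C:7]([N+](=O)[O-])=[CH2:5]>>C[C@:7]1([N+](=O)[O-])[C@@H:2]2O[C@@H:9]([CH:1]=[C:6]2Br)[CH2:5]1`.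

What differs among the members? The answer lies in the atom bonded to C7. In the nitro member, `C=C(C)[N+](=O)[O-]`, that atom is a nitrogen with a formal positive charge and two oxygens. In the methylsulfonyl member, `C=C(C)S(C)(=O)=O`, it is a sulfur bearing two oxygens and a methyl group. The other three place a carbon there: one triple-bonded to nitrogen in the cyano member, `C=C(C)C#N`, and a carbonyl carbon in the formyl member, `C=C(C)C=O`, and the acetyl member, `C=C(C)C(C)=O`. Those two differ by a hydrogen against a methyl group on the carbonyl carbon.

How should the barriers run? The forecaster reasoned that the pull of the group on C7 would set the barrier. It reasoned that the stronger the acceptor, the lower the barrier should be. The forecaster thought that the nitro group was the strongest acceptor and would give the lowest barrier. The forecaster expected the formyl member next because a conjugated aldehyde should be a very effective acceptor. The acetyl member should sit just above it because the extra methyl on the carbonyl carbon would weaken the pull. The forecaster judged that the methylsulfonyl group would conjugate poorly with the alkene and that its barrier should exceed those of the two carbonyl groups. The forecaster expected the cyano member to be the highest because the cyano group should be a modest acceptor.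

Now the calculation. Barriers are counted from the separated molecules; unless something else is named they are given in electronic energy, in the gas phase, at ωB97M-V/def2-TZVP//B3LYP-D3(BJ)/def2-SVP. The blind forecast that the barriers would rise in the order the nitro member, the formyl member, the acetyl member, the methylsulfonyl member and the cyano member does not hold: in rising order of the barrier in electronic energy above the separated molecules at ωB97M-V/def2-TZVP//B3LYP-D3(BJ)/def2-SVP in the gas phase: the nitro member, 18.0 kcal/mol, and the methylsulfonyl member, 18.4 kcal/mol, about the same; the acetyl member, 19.8 kcal/mol; the formyl member, 21.2 kcal/mol, and the cyano member, 21.5 kcal/mol, about the same. That makes a range of 3.5 kcal/mol between the lowest and the highest value of the barrier in electronic energy above the separated molecules at ωB97M-V/def2-TZVP//B3LYP-D3(BJ)/def2-SVP in the gas phase in the series. Beside it stands a range of 4.6 kcal/mol between the lowest and the highest value of the barrier in electronic energy above the separated molecules at B3LYP-D3(BJ)/def2-SVP in the gas phase in the series.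

Does the reaction energy go along with the barrier? In rising order of the reaction energy in electronic energy between the separate, relaxed molecules of the two sides at ωB97M-V/def2-TZVP//B3LYP-D3(BJ)/def2-SVP in the gas phase: the nitro member, -17.1 kcal/mol, and the methylsulfonyl member, -16.2 kcal/mol, about the same; the cyano member, -15.0 kcal/mol, and the acetyl member, -14.5 kcal/mol, about the same; the formyl member, -12.3 kcal/mol. Among the five members, in every pair that differs in both, the lower barrier in electronic energy above the separated molecules at ωB97M-V/def2-TZVP//B3LYP-D3(BJ)/def2-SVP in the gas phase goes with the lower reaction energy between the separate, relaxed molecules of the two sides; in one further pair the barrier differs though the reaction energy does not.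

The charge on C7 comes next. By bond order is meant the Wiberg bond order in the IAO basis, by charge the IAO charge, at B3LYP-D3(BJ)/def2-SVP. In rising order of the charge on C7 at the transition state: the methylsulfonyl member, -0.25 e; the acetyl member, -0.07 e, and the formyl member, -0.07 e, and the cyano member, -0.06 e, about the same; the nitro member, 0.01 e. Among the five members, in three of the six pairs that differ in both, the lower barrier in electronic energy above the separated molecules at ωB97M-V/def2-TZVP//B3LYP-D3(BJ)/def2-SVP in the gas phase goes with the more negative charge on C7 at the transition state, in the other three with the more positive: the two do not go one way together; in two further pairs the barrier differs though that charge does not.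

Lengths come next. In rising order of the length of C2-C7 at the transition state: the methylsulfonyl member, 2.22 Å; the cyano member, 2.33 Å; the nitro member, 2.43 Å; the acetyl member, 2.54 Å; the formyl member, 2.62 Å. Among the five members, in six of the eight pairs that differ in both, the lower barrier in electronic energy above the separated molecules at ωB97M-V/def2-TZVP//B3LYP-D3(BJ)/def2-SVP in the gas phase goes with the shorter C2-C7 distance at the transition state, in the other two with the longer.

Now the two new bonds side by side. The transition state is central in all five members. C9-C5 is further along than C2-C7 at the transition state of the nitro member, and at the transition state of the acetyl member, C9-C5 is further along than C2-C7. At the transition state of the formyl member, C2-C7 is less advanced than C9-C5. Two members remain. C9-C5 has covered 54% of the way to its product bond order at the transition state of the cyano member, and C2-C7 has covered 35% of the way to its product bond order. C9-C5 has covered 50% of the way to its product bond order at the transition state of the methylsulfonyl member, and C2-C7 has covered 41% of the way to its product bond order.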